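`COC(=O)[C:5]#[N+:7][O-:2].CN(c1ccccc1)[C:8]#[N:3]`

Five atoms make up the ring in which the bonds change: C5, N7 and O2 from one molecule, C8 and N3 from the other. That claim deserves checking against the whole reaction as drawn: `COC(=O)[C:5]#[N+:7][O-:2].CN(c1ccccc1)[C:8]#[N:3]>>COC(=O)[c:5]1[n:7][o:2][c:8](N(C)c2ccccc2)[n:3]1`. As drawn, from left to right, this step is a 1,3-dipolar cycloaddition of a nitrile oxide to a cyano group. Check the left side atom by atom. In `COC(=O)[C:5]#[N+:7][O-:2]`, C5 carries the ester group and is joined by a triple bond to N7, which holds a formal positive charge; O2 is bonded to N7 and bears a formal negative charge. In `CN([C:8]#[N:3])c1ccccc1`, C8 is joined by a triple bond to N3 and by a single bond to a nitrogen that carries a methyl group and a phenyl group. Now the right side, `COC(=O)[c:5]1[n:7][o:2][c:8](N(C)c2ccccc2)[n:3]1`: C5 is bonded to N7 and N3, C8 to N3 and O2, and O2 to N7, so the ring is closed. Two bonds must form, then: C5-N3 and O2-C8. Nothing in the drawing says when each of them forms or what the climb costs, and a drawing is no proof of either.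

Terms need fixing before any number is accepted. Here the level is B3LYP-D3(BJ)/def2-SVP in the gas phase, energies are told in electronic energy and a barrier is measured from the complex of the two partners, save where something else is named. Throughout, charges are IAO charges and bond orders are Wiberg bond orders in the IAO basis.

Where on the way does the transition state stand? The transition state lies at 24% of the stretch of the path in which the bonds change. What do C5-N3 and O2-C8 measure at the top of the climb? Once 24% of the stretch of the path in which the bonds change lies behind, the electronic energy at B3LYP-D3(BJ)/def2-SVP in the gas phase has come to 19.6 kcal/mol above the complex of the two partners; C5-N3 measures 1.99 Å (bond order 0.33), O2-C8 measures 2.54 Å (0.13). How high is that climb? The calculation gives a barrier that comes to 19.6 kcal/mol in electronic energy above the complex of the two partners at B3LYP-D3(BJ)/def2-SVP in the gas phase. Beside it stands a barrier that comes to 21.2 kcal/mol in electronic energy above the complex of the two partners at ωB97M-V/def2-TZVP//B3LYP-D3(BJ)/def2-SVP in the gas phase. Can the position be judged by the bonds as well as by the stretch? Judged by how far the bond changes have come at the transition state, 19% on average (under 40% early, over 60% late), the transition state is early; the per cent of the stretch says where it lies on the way, which is another measure.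

Do C5-N3 and O2-C8 change in unison, or one after the other? Along the path O2-C8 lags behind C5-N3. By what point has each made half of its change? C5-N3 has made half of its change by 37% of the stretch of the path in which the bonds change, while O2-C8 has made half of its change by 70% of that stretch. The path runs in one stage.

What, then, does O2-C8 measure further along, with C5-N3 beside it? Once 76% of the stretch of the path in which the bonds change lies behind, the electronic energy at B3LYP-D3(BJ)/def2-SVP in the gas phase has come to 14.0 kcal/mol below the complex of the two partners; C5-N3 measures 1.41 Å (bond order 1.10), O2-C8 measures 1.86 Å (0.63). The path goes on beyond the point at 76% of that stretch: the energy there is still 34.6 kcal/mol above the minimum at the product end of the path. The step carries a reaction energy that comes to -48.6 kcal/mol in electronic energy between the minima at the two ends of the path at B3LYP-D3(BJ)/def2-SVP in the gas phase.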